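Question: for the cleavage of `O=C1CC(O)N1` into `[H]/N=C/O` and `C=C=O`, how high is the barrier, and by how much does that number move when the level of theory is changed?

Start from the structures as drawn, `O=[C:4]1[NH:1][CH:2](O)[CH2:8]1>>[H]/[N:1]=[CH:2]/O.O=[C:4]=[CH2:8]`. The reactant is a ring of four atoms, N1, C2, C8 and C4. C4 bears the carbonyl oxygen and is joined to N1 and to the methylene carbon C8. N1 carries one hydrogen. C2 carries the hydroxyl group and one hydrogen, and it links N1 to C8. To reach two separate molecules, two ring bonds on opposite sides have to go. C2-C8 breaks, and N1-C4 breaks. The two ring bonds that stay hold the fragments. C8-C4 rises to a double bond, which gives the fragment that keeps the carbonyl oxygen. C2-N1 rises to a double bond, which gives the fragment that keeps the hydroxyl group. At the saddle point the reacting atoms form a ring of four atoms.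

Two things are open. How high does the saddle point lie above the reactant? And how does the height change from one level to the next, when the saddle point and the minima on both sides are kept as optimised at B3LYP-D3(BJ)/def2-SVP and every other level is a single point on those structures?

The convention comes before any energy: barriers are counted from the minimum at the reactant end of the path; unless something else is named they are given in electronic energy, in the gas phase, at B3LYP-D3(BJ)/def2-SVP.

For the height, the calculation finds that the barrier in electronic energy above the minimum at the reactant end of the path in the gas phase, always with the saddle point and the minima on both sides as optimised at B3LYP-D3(BJ)/def2-SVP, comes to 54.1 kcal/mol at B3LYP-D3(BJ)/def2-SVP, 54.6 kcal/mol at B3LYP/def2-SVP, 57.6 kcal/mol at M06-2X/def2-TZVP and 58.2 kcal/mol at ωB97M-V/def2-TZVP.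

The reaction energies come next, in the same order of levels. At the level of the geometries the calculation gives a reaction energy in electronic energy between the minima at the two ends of the path at B3LYP-D3(BJ)/def2-SVP in the gas phase that comes to 20.2 kcal/mol. The next level gives a reaction energy in electronic energy between the minima at the two ends of the path at B3LYP/def2-SVP//B3LYP-D3(BJ)/def2-SVP in the gas phase that comes to 19.6 kcal/mol. Then comes a reaction energy in electronic energy between the minima at the two ends of the path at M06-2X/def2-TZVP//B3LYP-D3(BJ)/def2-SVP in the gas phase that comes to 19.4 kcal/mol. The fourth level gives a reaction energy in electronic energy between the minima at the two ends of the path at ωB97M-V/def2-TZVP//B3LYP-D3(BJ)/def2-SVP in the gas phase that comes to 20.3 kcal/mol.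

What remains is the shift of the barrier against the level of the geometries. Set against B3LYP-D3(BJ)/def2-SVP, B3LYP/def2-SVP//B3LYP-D3(BJ)/def2-SVP moves the barrier, counted from the minimum at the reactant end of the path, by 0.5 kcal/mol, which counts as about the same, both in electronic energy in the gas phase. Set against B3LYP-D3(BJ)/def2-SVP, M06-2X/def2-TZVP//B3LYP-D3(BJ)/def2-SVP raises the barrier, counted from the minimum at the reactant end of the path, by 3.5 kcal/mol, both in electronic energy in the gas phase. Set against B3LYP-D3(BJ)/def2-SVP, ωB97M-V/def2-TZVP//B3LYP-D3(BJ)/def2-SVP raises the barrier, counted from the minimum at the reactant end of the path, by 4.0 kcal/mol, both in electronic energy in the gas phase.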